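In the allylic sulfoxide `C[S@@:1]([CH2:8][C:5](c1c(F)c(F)c(F)c(F)c1F)=[CH2:2])=[O:6]`, sulfur S1 carries a methyl group, the oxygen O6 and the methylene carbon C8. C8 is joined to C5, and C5 bears a pentafluorophenyl ring as well as the terminal methylene carbon C2, to which it is drawn doubly bonded. In the product `C[S:1][O:6][CH2:2][C:5](c1c(F)c(F)c(F)c(F)c1F)=[CH2:8]`, the oxygen O6 sits on C2, and S1 keeps its methyl group and O6. Reading from one structure to the other, C2-O6 forms and C8-S1 breaks. C5-C8 rises to a double bond, while C2-C5 drops to a single bond, and S1-O6 drops to a single bond as well. The step drawn here, read from left to right, is a [2,3]-sigmatropic rearrangement of an allylic sulfoxide or selenoxide (the Mislow-Evans type).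

The saddle point and the minima on both sides were optimised at B3LYP-D3(BJ)/def2-SVP, and at the saddle point the reacting atoms S1, O6, C2, C5 and C8 form a ring of five atoms. Every other level discussed here is a single point on those geometries. The discussion covers this one saddle point and these levels. How high is the barrier at each level, and what energy separates the two ends of the step?

The level is B3LYP-D3(BJ)/def2-SVP in the gas phase, the energies are given in electronic energy and a barrier is counted from the reactant at its lowest located minimum, unless something else is named. On the optimised saddle point, the calculation finds a 16.1 kcal/mol barrier at B3LYP-D3(BJ)/def2-SVP in the gas phase, in electronic energy, above the reactant at its lowest located minimum. A single point on these structures gives a 25.9 kcal/mol barrier at M06-2X/def2-TZVP//B3LYP-D3(BJ)/def2-SVP in the gas phase, in electronic energy, above the reactant at its lowest located minimum. The remaining single point yields a 23.2 kcal/mol barrier at ωB97X-D/6-311+G(d,p)//B3LYP-D3(BJ)/def2-SVP in the gas phase, in electronic energy, above the reactant at its lowest located minimum.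

Now the two ends of the step. The optimised minima themselves carry a -7.7 kcal/mol reaction energy at B3LYP-D3(BJ)/def2-SVP in the gas phase, in electronic energy, between the reactant and the product, each at its lowest located minimum. The single points on those minima come to a -0.2 kcal/mol reaction energy at M06-2X/def2-TZVP//B3LYP-D3(BJ)/def2-SVP in the gas phase, in electronic energy, between the reactant and the product, each at its lowest located minimum, and then to a -4.5 kcal/mol reaction energy at ωB97X-D/6-311+G(d,p)//B3LYP-D3(BJ)/def2-SVP in the gas phase, in electronic energy, between the reactant and the product, each at its lowest located minimum.

How large is each shift of the barrier against the level of the geometry? From B3LYP-D3(BJ)/def2-SVP to M06-2X/def2-TZVP//B3LYP-D3(BJ)/def2-SVP the barrier, counted from the reactant at its lowest located minimum, rises by 9.8 kcal/mol; both barriers are in electronic energy in the gas phase. For the remaining level, from B3LYP-D3(BJ)/def2-SVP to ωB97X-D/6-311+G(d,p)//B3LYP-D3(BJ)/def2-SVP the barrier, counted from the reactant at its lowest located minimum, rises by 7.1 kcal/mol; both barriers are in electronic energy in the gas phase. Outside that comparison, ωB97M-V/def2-TZVP, which benchmarks usually find more accurate, gives this step a barrier of 27.0 kcal/mol and a reaction energy of +2.1 kcal/mol on the same geometries. In electronic energy the step is therefore uphill, not downhill. By experiment, the equilibrium between an allylic sulfoxide and its sulfenate usually lies on the side of the sulfoxide.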